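Bonds first, on this step: `[Pd+:3]<-1([CH2:4][CH2:1]c2sc(N)c(C(=O)c3cc(ccc3)Cl)c2CC(C)(C)C)<-[P:2](C(C)C)(CC[P:6]1(C(C)C)C(C)C)C(C)C>>[PdH+:3]<-1<-2(<-[CH2:4]=[CH:1]1c1c(CC(C)(C)C)c(c(N)s1)C(c1cc(Cl)ccc1)=O)<-[P:6](C(C)C)(CC[P:2]2(C(C)C)C(C)C)C(C)C`

As drawn, Pd3-H1 forms, and C1-H1 breaks; C1 joins Pd3 as part of the bound alkene. In kind, the step is a beta-hydride elimination at cationic palladium. At the start Pd3 bears bis(diisopropylphosphino)ethane, whose phosphorus atoms are P2 and P6, and the alkyl chain reaches the metal through C4. Both energies and geometries were produced by OrbMol v2, which is a neural network potential. At the start H1 and C1 are held by Pd3 in an agostic contact, which the drawing omits. Beyond C4 comes C1, which carries a thiophene ring bearing an amino group, a chlorobenzoyl group and, beside the attachment point, a neopentyl group. This is a single step of the cycle, from a complex taken as formed. The complex carries a single positive charge, and no counterion was included.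

The forecaster saw the kind of step, the drawing and a short note on the start, and no number, and it reasoned that most of the approach to the metal had already been paid for, the start being a chelated cationic alkyl with a strong side-on hold from the C1-H1 bond. The electron-poor metal pulled hard on that bond and the vacant site lay exactly where H1 had to go, which left only a short slide of H1 from C1 to the metal and, it concluded, a small barrier. It judged that the tight chelate kept a nearly square plane and that the isopropyl groups crowded the site without blocking it. The hydride had to end opposite a phosphorus at some cost in energy, and the alkene was a weaker donor than the alkyl and agostic pair, which placed the product slightly uphill. The electron-rich aminothiophene, it thought, would stabilise developing positive charge at C1 and loosen C1-H1, while the neopentyl group would twist the ring out of conjugation with the new alkene, hinder its side-on hold and push the product a little further uphill. A slightly endothermic step led it to a late saddle, with the metal-hydrogen distance nearly that of a formed hydride and C1-H1 stretched well beyond an agostic length.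

The calculation comes next. At the start C4 stands across Pd3 from P2, at the end the former H1 from P6, and no rearranged form was calculated. OrbMol v2 aims to copy ωB97M-V/def2-TZVPD; a small network taught at this level on like steps corrected the electronic energies. Electronic energies hold no zero-point energy, and a hydrogen moves in this step. Gas-phase electronic energy is meant, counted from the first minimum. The step takes a climb of 2.1 kcal/mol to the saddle point. The barrier rests on one starting conformer. The guess for the barrier, 5.0 kcal/mol, lay 2.9 kcal/mol too high. Counted from the start, the final form is 1.5 kcal/mol lower, and the guess for end minus start, 3.5 kcal/mol, lay 5.0 kcal/mol too high. In one direction, forward or back, the barrier is near the error of the method.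

How far does H1 travel? C1-H1 is 1.23 Å in the reactant form and 1.68 Å at the saddle point, and the guess for C1-H1 in the transition structure, 1.58 Å, turned out 0.10 Å too short. Pd3-H1 passes from 1.59 Å in the transition structure to 1.56 Å in the product form, and the guess of 1.62 Å for Pd3-H1 in the transition structure lay 0.03 Å too long. What happens around the metal meanwhile? In the reactant form Pd3-C1 is 2.31 Å, at the transition state 2.31 Å. Pd3-C4 moves from 2.05 Å in the reactant form to 2.13 Å in the transition structure and to 2.29 Å in the product form. C4-C1 moves from 1.49 Å in the reactant form to 1.42 Å at the saddle and to 1.37 Å in the product form. Pd3-P6 stands at 2.33 Å at the saddle, against 2.27 Å in the reactant form and 2.38 Å in the product form. At the transition state Pd3-P2 comes to 2.29 Å; it is 2.34 Å in the reactant form and 2.24 Å in the product form. The angle C1-H1-Pd3 is 90° at the saddle and 70° in the product form.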